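Which groups sit on the reacting atoms? The drawing alone can answer that, and nothing beyond the drawing is taken on trust here: `c1ccc([C:5]#[N+:9][S-:8])cc1.CS[C:1]#[C:3]C>>CS[c:1]1[s:8][n:9][c:5](-c2ccccc2)[c:3]1C`. On the left, a phenyl ring sits on C5. C5 is joined by a triple bond to N9, and N9 carries a positive formal charge. S8, bonded to N9, carries a negative one. In the second molecule, C1 and C3 share a triple bond; a methylsulfanyl group stands on C1 and a methyl group on C3. C5-C3 and S8-C1 form, and S8, N9, C5, C3 and C1 make up a five-membered ring in the product. The phenyl ring stays on C5, the methyl group on C3 and the methylsulfanyl group on C1.

As drawn, from left to right, this step is a 1,3-dipolar cycloaddition of a nitrile sulfide to an alkyne.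

The saddle point and the minima on both sides were optimised at B3LYP-D3(BJ)/def2-SVP, and each other level is a single point on those geometries. What has to be known? How high is the barrier at each level, what is the reaction energy at each, and how large is the shift from one level to the next? The level is B3LYP-D3(BJ)/def2-SVP in the gas phase, the energies are given in electronic energy and a barrier is counted from the separated molecules, unless something else is named.

A sceptic starts with the level of the geometry itself, where the calculation finds a 9.6 kcal/mol barrier at B3LYP-D3(BJ)/def2-SVP in the gas phase, in electronic energy, above the separated molecules. What do the single points say about this saddle point? The first of them brings a 13.6 kcal/mol barrier at ωB97X-D/def2-SVP//B3LYP-D3(BJ)/def2-SVP in the gas phase, in electronic energy, above the separated molecules. The second brings a 15.4 kcal/mol barrier at ωB97X-D/6-311+G(d,p)//B3LYP-D3(BJ)/def2-SVP in the gas phase, in electronic energy, above the separated molecules.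

Now the whole step, from the separated molecules to the ring. The optimised structures yield a reaction energy of -76.6 kcal/mol at B3LYP-D3(BJ)/def2-SVP in the gas phase, in electronic energy, between the separate, relaxed molecules of the two sides. The first single point returns a reaction energy of -82.2 kcal/mol at ωB97X-D/def2-SVP//B3LYP-D3(BJ)/def2-SVP in the gas phase, in electronic energy, between the separate, relaxed molecules of the two sides. The second returns a reaction energy of -78.6 kcal/mol at ωB97X-D/6-311+G(d,p)//B3LYP-D3(BJ)/def2-SVP in the gas phase, in electronic energy, between the separate, relaxed molecules of the two sides.

One question remains open: how large is each shift in the barrier, measured against the level of the geometry, and in which direction does it run? For the first single point, going from B3LYP-D3(BJ)/def2-SVP to ωB97X-D/def2-SVP//B3LYP-D3(BJ)/def2-SVP, in electronic energy in the gas phase, raises the barrier, counted from the separated molecules, by 4.0 kcal/mol. For the second, going from B3LYP-D3(BJ)/def2-SVP to ωB97X-D/6-311+G(d,p)//B3LYP-D3(BJ)/def2-SVP, in electronic energy in the gas phase, raises the barrier, counted from the separated molecules, by 5.8 kcal/mol.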